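The bonds to be made in `C/[CH:5]=[CH:3]/[CH:8]=[CH:4]/Cl.CC(C)[CH:1]=[O:6]>>CC(C)[C@@H:1]1[C@@H:5](C)[CH:3]=[CH:8][C@@H:4](Cl)[O:6]1` are C5-C1 and C4-O6. The step drawn here, read from left to right, is a hetero-Diels-Alder reaction of a diene with a heterodienophile. The diene `C/[CH:5]=[CH:3]/[CH:8]=[CH:4]/Cl` is an open chain of five carbons, and its labelled atoms run C5, C3, C8, C4 along that chain. Its two carbon-carbon double bonds, C5-C3 and C8-C4, are joined through the single bond C3-C8, and both are drawn trans. At one end of the diene unit, C5 bears one hydrogen and a methyl group; at the other end, C4 bears one hydrogen and a chlorine atom. C3 and C8 each bear one hydrogen. The heterodienophile `CC(C)[CH:1]=[O:6]` is an aldehyde: C1 bears one hydrogen and an isopropyl group, and a double bond joins it to O6. The new bonds pair the methyl-bearing end of the diene with the aldehyde carbon and the chlorine-bearing end with the aldehyde oxygen. C5-C3 drops to a single bond. C8-C4 drops to a single bond. C1-O6 drops to a single bond as well. C3-C8 rises to a double bond. The product `CC(C)[C@H:1]1[O:6][C@H:4](Cl)[CH:8]=[CH:3][C@@H:5]1C` is a six-membered ring of five carbons and one oxygen, closed by C5-C1 and C4-O6, with its one double bond between C3 and C8. In this ring C4 bears the chlorine atom and O6, C1 bears the isopropyl group and O6, and C5 bears the methyl group and C1; all three of these atoms are drawn as stereocentres of defined configuration. Both barriers are electronic energies in the gas phase, counted from the separated molecules, on geometries from B3LYP-D3(BJ)/def2-SVP. This step's barrier reads 28.4 kcal/mol at M06-2X/def2-TZVP and 28.1 kcal/mol at ωB97M-V/def2-TZVP, a move by -0.3 kcal/mol. Of its class 638 steps are computed alike: for them that move has a median of -0.2 kcal/mol, and eight of ten lie between -1.2 kcal/mol and +0.8 kcal/mol: this step lies inside that span. A small median move, -0.2 kcal/mol: on a next step of this class computed alike allow for 1.0 kcal/mol around the barrier at M06-2X/def2-TZVP with the median added: so near the sum came to the barrier at ωB97M-V/def2-TZVP in eight of ten or more of these steps. This step's own sum, 28.2 kcal/mol, misses its barrier at ωB97M-V/def2-TZVP by 0.1 kcal/mol: within the allowance.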